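How far along its path does the saddle point of this step lie, and does the step go with the others of its class?

Start with what the drawing shows: `F[C:8]F.COC(=O)[C:6](F)=[CH2:7]>>COC(=O)[C@:6]1(F)[C:8](F)(F)[CH2:7]1`. On C6 of the alkene sit a fluorine atom and the methyl ester group, whose carbonyl carbon is bonded straight to C6, and C6 carries no hydrogen. Next to it stands C7, a methylene end with two hydrogens and no other group. The third reacting atom, C8, belongs to the other molecule: it is the carbene carbon, bonded to two fluorine atoms and to nothing else, and neutral as drawn. The two ends of the double bond C7-C6 carry different groups: the fluorine and the ester stand on C6, and C7 has hydrogens alone.

The step drawn here, read from left to right, is an addition of a singlet carbene to an alkene (cyclopropanation).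

Now the account of the step. The carbene `F[C:8]F` meets the alkene `[CH2:7]=[C:6](F)C(=O)OC`, and one product comes out, `COC(=O)[C@@:6]1(F)[CH2:7][C:8]1(F)F`. Two bonds form, both at C8: C8-C7 to the methylene end, and C8-C6 to the carbon that bears the fluorine and the ester. C7-C6 drops to a single bond and stays in the product as a bond of the ring. The drawing shows no bond that breaks, and every atom of the two molecules is found again in the product.

Read the product atom by atom. C8 now has four bonds: two to its fluorine atoms, one to C6 and one to C7. C6 has four neighbours: its fluorine, the ester carbon, C7 and C8, and it is drawn as a stereocentre with one configuration. C7 keeps its two hydrogens and stands between C6 and C8. The ester group is drawn alike on both sides, with its carbonyl and its methoxy group in place. The product is a cyclopropane: one ring carbon carries two fluorine atoms, its neighbour carries the third fluorine and the ester, and the remaining ring carbon is a methylene group.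

A bond's progress is the share made of its change in Wiberg bond order from end to end of the path; the energies, electronic, in the gas phase, at B3LYP-D3(BJ)/def2-SVP, count from the complex of the two partners. The step has a barrier of 7.5 kcal/mol and a reaction energy of -42.6 kcal/mol. The saddle point has C8-C7 at 2.01 Å (bond order 0.42) and C8-C6 at 2.62 Å (bond order 0.26). The 40 steps of its class, computed alike, have a median of 34% for how far the two forming bonds have come at the saddle point, and eight of ten lie between 24% and 38%; here it is 36% on the mean: this step lies inside that span. These steps split at their median reaction energy, -47.4 kcal/mol: the more downhill half has its saddle points at a median of 36%, the other half at 32%: 4 points apart, the more downhill half the further along, but step by step the tie runs the other way (a correlation of +0.31 between reaction energy and progress): in this class the two halves do not part clearly; this step is of the less downhill half. Its class beside two others computed alike, in the order of their median reaction energies; each gives that median and the median of how far the bonds have come at the saddle points: this step's own class, 40 steps: -47.4 kcal/mol, 34%; 170 steps of the kind a loss of carbon dioxide from a beta-lactone ([2+2] cycloreversion to an alkene): -14.9 kcal/mol, 59%; 113 steps of the kind a loss of dihydrogen from a cyclohexa-1,4-diene to an arene: -2.4 kcal/mol, 48%. In this step's class the bonds have come within 10 points of the class's median in eight of ten or more of the steps: so much to allow for on a next step of the class.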